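`C/[N:7]=[N+:6](\C)[N-:5]C.c1coc([C:9]#[CH:2])c1`

How far along its path does the saddle point of this step lie, and does the step go with its class?

Start with the ring of atoms in which the bonds change: at the saddle point the reacting atoms N7, N6, N5, C9 and C2 form a ring of five atoms, and the reaction as drawn shows where each of them comes from: `C/[N:7]=[N+:6](\C)[N-:5]C.c1coc([C:9]#[CH:2])c1>>C[N:7]1[N:6](C)[N:5](C)[C:9](c2ccco2)=[CH:2]1`. As drawn, from left to right, this step is a 1,3-dipolar cycloaddition of an azimine to an alkyne.

Let us take the two molecules one at a time. The azimine `C/[N:7]=[N+:6](\C)[N-:5]C` is an open chain of three nitrogens. N7 carries a methyl group and is joined by a double bond to N6. N6 carries a methyl group too, along with the formal positive charge, and a single bond links it to N5. N5 carries the third methyl group and the formal negative charge.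

The alkyne `[CH:2]#[C:9]c1ccco1` has its triple bond between C2 and C9. C2 is the end of the alkyne and bears one hydrogen. C9 bears a furan ring, attached through the ring carbon next to the ring oxygen. That furan ring has five atoms, four carbons and one oxygen, and it is drawn the same way on both sides of the arrow.

Now read the product `C[N:7]1[CH:2]=[C:9](c2ccco2)[N:5](C)[N:6]1C` against those two. Two bonds form: N7-C2 is one new bond and N5-C9 is the other. N7, with its methyl group, is bonded to C2, with its hydrogen. N5, with its methyl group, is bonded to C9, with its furan ring.

Three bonds of the reacting atoms remain to look at. N7-N6 drops to a single bond. C2-C9 is a triple bond in the alkyne and a double bond in the product. N6-N5 is drawn as a single bond on both sides of the arrow. The formal charges on N6 and N5 are gone in the product. Each nitrogen keeps its methyl group, C2 keeps its hydrogen and C9 keeps the furan ring, so in the product the furan ring on C9 stands next to the methyl-bearing N5, and the hydrogen on C2 stands next to the methyl-bearing N7.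

A bond's progress is the share made of its change in Wiberg bond order from end to end of the path; the energies, electronic, in the gas phase, at B3LYP-D3(BJ)/def2-SVP, count from the complex of the two partners. 13.6 kcal/mol up to the saddle point, -47.4 kcal/mol from end to end of the path. The saddle point has N7-C2 at 1.99 Å (bond order 0.41) and N5-C9 at 2.40 Å (bond order 0.21). 29%: so far, on the mean, the two forming bonds have come at the saddle point; over 158 steps of the class, computed alike, the median is 30%, and the middle eight tenths run from 28% to 32%: this step lies at the lower edge of that span, within a point of its end. These steps split at their median reaction energy, -51.5 kcal/mol: the more downhill half has its saddle points at a median of 29%, the other half at 30%: within a point of each other: in this class the two halves do not part; this step is of the less downhill half. Three classes computed alike, in the order of their median reaction energies, each with that median and with the median of how far the bonds have come at its saddle points: this step's class, 158 steps: -51.5 kcal/mol, 30%; a 1,3-dipolar cycloaddition of a nitrone to an alkene, 415 steps: -20.9 kcal/mol, 39%; a loss of dihydrogen from a five-membered ring (a 1,4-elimination across the ring), 128 steps: +10.1 kcal/mol, 47%. In this step's class the bonds have come within 2 points of the class's median in eight of ten or more of the steps: so much to allow for on a next step of the class.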